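Student: Which bonds change in this tetrazole step, and what becomes of its barrier?

Tutor: Start with the drawing, `C[c:9]1[n:1][n:2][n:8](C2CC2)[n:5]1>>C[C:9]#[N+:5][N-:8]C1CC1.[N:1]#[N:2]`, where a methyl group sits on C9 and a cyclopropyl group on N8. As drawn, from left to right, this step is a loss of dinitrogen from a 2-substituted tetrazole to a nitrile imine. The reactant is a five-membered ring of one carbon and four nitrogens, running C9, N1, N2, N8, N5 and back to C9. Two bonds break: C9-N1 and N8-N2. Those two cuts free the neighbours N1 and N2 from the ring as dinitrogen, and N2-N1 is a triple bond in that molecule. The other product is an open chain running from C9 through N5 to N8. In that chain C9-N5 is drawn as a triple bond, N5 bears a formal positive charge, and N8 bears a formal negative charge.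

A solvent model enters by single points alone, on the geometries optimised in the gas phase; the level is B3LYP-D3(BJ)/def2-SVP throughout, and the kind of energy is electronic; as its zero a barrier has the reactant at its lowest located minimum. From the gas phase to a conductor-like polarizable continuum model of acetonitrile this step's barrier goes from 43.8 kcal/mol to 45.8 kcal/mol: a change of +2.0 kcal/mol. In the class as counted, 274 steps, the median of the shifts is +3.0 kcal/mol, and +1.0 kcal/mol to +3.6 kcal/mol is the span of eight in ten; this step, itself counted, lies within that span. For a further step that belongs to this class, the class's rule gives that step's barrier in the conductor-like model of acetonitrile as the one in the gas phase plus 3.0 kcal/mol, plus or minus 2.0 kcal/mol (so far does the span reach from its median); the margin speaks of the shift alone and leaves open whether the continuum model is right; at 2.0 kcal/mol the margin is over half of the median's 3.0 kcal/mol: the rule says which way the barrier shifts rather than how far. For the step at hand, 43.8 kcal/mol plus 3.0 kcal/mol gives 46.8 kcal/mol; computed in the conductor-like model of acetonitrile, the barrier is 45.8 kcal/mol, and that leaves 1.0 kcal/mol, inside the margin; without the 3.0 kcal/mol of the rule the gap is 2.0 kcal/mol.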